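The bonds that have to be made and broken lie among the labelled atoms of `COC(=O)[C:1]1=[C:9](c2cccc(C#N)c2)[C@H:7]2O[C@@H:5]1[CH:8]=[CH:4]2>>COC(=O)[c:1]1[c:9](-c2cccc(C#N)c2)[cH:7]o[cH:5]1.[CH:4]#[CH:8]`. As drawn, from left to right, this step is a retro-Diels-Alder loss of an alkyne from a 7-oxanorbornadiene to a furan. Two bonds break, C7-C4 and C5-C8, and no bond forms between atoms that stand apart in the reactant. The remaining changes are changes of bond order among atoms that stay joined. C7-C9 rises to a double bond, and C1-C5 rises to a double bond. C9-C1, the substituted double bond of the reactant, drops to a single bond. C8-C4, the unsubstituted double bond, rises to a triple bond.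

The reactant `COC(=O)[C:1]1=[C:9](c2cccc(C#N)c2)[C@@H:7]2[CH:4]=[CH:8][C@H:5]1O2` is bicyclic. Its six-membered carbon ring runs through C1, C9, C7, C4, C8 and C5, and one oxygen atom links C7 and C5 across that ring. This oxygen stays bonded to both atoms from one end of the step to the other. C7 and C5 are the two bridgeheads: each carries one hydrogen, the oxygen and two ring carbons. C4 and C8 each carry one hydrogen beyond their ring bonds. C1 bears the methyl ester group, attached through its carbonyl carbon, and is bonded to C5. C9 bears a phenyl ring with a cyano group in the meta position, and is bonded to C7. The two substituents thus sit on neighbouring atoms, each next to a bridgehead, and neither stands on C4 or C8, the atoms that leave.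

The two bonds that break start from C7 and C5, the atoms that bear the oxygen. Once C7-C4 and C5-C8 are gone, C4 and C8 are the two carbons of acetylene, `C#C`, each with its hydrogen. The remaining ring atoms, C1, C9, C7, C5 and the oxygen, make up the five-membered ring of the furan `COC(=O)[c:1]1[cH:5]o[cH:7][c:9]1-c1cccc(C#N)c1`. In it the ester group stands on C1 and the cyanophenyl group on C9, while C7 and C5, the two ring carbons next to the oxygen, keep their hydrogens. The ester group, the cyano group and the phenyl ring hold no bond that changes.

A bond's progress is the share made of its change in Wiberg bond order from end to end of the path; the energies, electronic, in the gas phase, at B3LYP-D3(BJ)/def2-SVP, count from the minimum at the reactant end of the path. 37.4 kcal/mol up to the saddle point, +11.0 kcal/mol from end to end of the path. At the saddle point C7-C4 measures 2.23 Å (bond order 0.36) and C5-C8 measures 2.08 Å (bond order 0.42). 60%: so far, on the mean, the two breaking bonds have come at the saddle point; over 90 steps of the class, computed alike, the median is 60%, and the middle eight tenths run from 59% to 62%: this step lies at that median. Cut in two at their median reaction energy, +11.2 kcal/mol, these steps stand so: the less uphill half has its saddle points at a median of 60%, the other half at 61%: within a point of each other: in this class the two halves do not part; this step is of the less uphill half. Three classes computed alike, in the order of their median reaction energies, each with that median and with the median of how far the bonds have come at its saddle points: a diimide reduction of an alkyne, 67 steps: -89.5 kcal/mol, 15%; a Wolff rearrangement, 90 steps: -23.2 kcal/mol, 40%; this step's class, 90 steps: +11.2 kcal/mol, 60%. On a next step of this step's class allow for 2 points to either side of the class's median: eight of ten or more of its steps lie within that. At the more reliable ωB97M-V/def2-TZVP the median reaction energy for the Wolff rearrangement would be about -33 kcal/mol in place of -23.2 kcal/mol.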